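This case starts from what a reader of the structures alone has in hand. The forecaster saw the reactants, the product, the bonds that change, the level and medium of the calculation, and the question asked. It saw no number from that calculation: no energy, no distance, no bond order. The reaction as drawn is `C[CH:5]=[N+:1]=[N-:7].CC(C)C[C:4]#[CH:3]>>CC(C)C[C:4]1=[CH:3][N:7]=[N:1][C@H:5]1C`. The step drawn here, read from left to right, is a 1,3-dipolar cycloaddition of a diazo compound to an alkyne. Partner A is `C[CH:5]=[N+:1]=[N-:7]`, which bears N1, C5 and N7, and partner B is `[CH:3]#[C:4]CC(C)C`, which bears C3 and C4.

The drawing itself settles several things. C5 carries a methyl group and one hydrogen, C4 carries the isobutyl group, and C3 carries one hydrogen. The new bonds are C5-C4 and N7-C3. The product holds a five-membered ring made of C5, C4, C3, N7 and N1. C4-C3 is drawn triple in partner B and double in the ring, and C5-N1 drops to a single bond.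

From there the forecaster turned to the height of the barrier. The forecaster reasoned that the nucleophilic carbon C5 would normally prefer the terminal carbon C3 as its bonding site. It reasoned that the drawn bond from C5 to C4 would therefore be the less natural orientation. The forecaster thought that alkyl groups on both partners would raise the dipole's occupied orbital and the alkyne's empty orbital alike, so no strong polarization would speed the step. It concluded that the barrier above the complex should lie somewhat above that of the unsubstituted parent reaction.

The same structures led to a view of the geometry. The forecaster reasoned that C5-C4 should be the shorter forming bond because the diazo carbon should carry most of the donor character. It thought the groups at C4 and C5 would stretch that bond relative to the parent case. The forecaster pictured an alkyne only modestly bent and a dipole only beginning to fold. It pictured both forming distances as remote from their final lengths, and it inferred an early transition state from this.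

The calculation opens with the character of the path. The transition state has a single imaginary frequency of 459i cm-1, and the path runs in one stage. Unless something else is named, barriers are counted from the complex of the two partners and given in electronic energy, in the gas phase, at ωB97M-V/def2-TZVP//B3LYP-D3(BJ)/def2-SVP. A division of the climb into distortion and interaction comes first. The electronic distortion energy of partner A at B3LYP-D3(BJ)/def2-SVP in the gas phase, 16.5 kcal/mol, is larger than that of partner B, 9.8 kcal/mol. The 16.5 kcal/mol of electronic energy to distort partner A, the 9.8 kcal/mol of electronic energy to distort partner B and the electronic interaction energy of -13.3 kcal/mol between them add up to the barrier of 13.0 kcal/mol in electronic energy above the separated molecules at B3LYP-D3(BJ)/def2-SVP in the gas phase. For the step itself, the calculation gives an 18.7 kcal/mol barrier above the complex of the two partners, in electronic energy at ωB97M-V/def2-TZVP//B3LYP-D3(BJ)/def2-SVP in the gas phase. The blind forecast of 19.0 kcal/mol for the barrier in electronic energy above the complex of the two partners at ωB97M-V/def2-TZVP//B3LYP-D3(BJ)/def2-SVP in the gas phase came out 0.3 kcal/mol too high, which counts as a hit. Across the whole step there is a reaction energy that comes to -54.7 kcal/mol between the minima at the two ends of the path, in electronic energy at ωB97M-V/def2-TZVP//B3LYP-D3(BJ)/def2-SVP in the gas phase.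

Now the geometry of the saddle point. The optimised structure has C5-C4 measuring 2.27 Å at the transition state. The forecast of 2.30 Å for C5-C4 came out 0.03 Å too long, which counts as a hit. At the other new contact the same structure has N7-C3 measuring 2.31 Å. The forecast of 2.40 Å for N7-C3 came out 0.09 Å too long, which counts as a hit. The finished ring has C5-C4 measuring 1.50 Å at the product end of the path and N7-C3 measuring 1.43 Å.

How far the bonds have come needs a definition: charges are IAO charges and bond orders are Wiberg bond orders in the IAO basis, at B3LYP-D3(BJ)/def2-SVP. The frontier orbitals of the two partners offer a view of their pairing. The gap from the HOMO of partner A to the LUMO of partner B at B3LYP-D3(BJ)/def2-SVP, 6.7 eV, is larger than the gap from the HOMO of partner B to the LUMO of partner A at B3LYP-D3(BJ)/def2-SVP, 6.1 eV. In the charges of the saddle point, partner A has given up 0.10 e of charge at the transition state, and partner B has taken up 0.10 e of charge at the transition state. The new bonds in this structure appear as C5-C4 with a bond order of 0.29 at the transition state and N7-C3 with a bond order of 0.26. The bonds of the partners appear as C5-N1 with a bond order of 1.30, C4-C3 with a bond order of 2.56 and N1-N7 with a bond order of 2.28. Along the way from reactant to product, C5-C4 stands at 29% of its change in bond order, and N7-C3 stands at 23% of its change in bond order. On average the two forming bonds stand at 26% of their change in bond order, and the structure has a synchronicity of 0.89 at the transition state. The blind forecast that the transition state would be early holds: this is an early transition state.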